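Let us start with what the forecaster has in front of it, and what it lacks. It has the drawn reactant `[NH2:7][C:6](=O)CN1C[CH2:8]1`, the two products `O=[C:6]1CN2C[C@H:8]12` and `[NH3:7]`, and the list of bonds that change. It has no geometry, no energy and no frequency. On the board the reactant is a primary amide whose carbonyl carbon C6 is joined through a methylene group to the nitrogen of an aziridine. C8 is one of the two ring carbons, and it carries H8. N7 is the amide nitrogen. The bond C6-C8 forms and the bond N7-H8 forms. The bond C8-H8 breaks and the bond N7-C6 breaks. Ammonia leaves, and what remains is a bicyclic ketone in which a new four-membered ring shares the bond between C8 and the ring nitrogen with the aziridine.

Now the reasoning from the drawing alone. The forecaster reasoned that H8 sits on an ordinary carbon with no group nearby to make it acidic. It thought that the amide nitrogen should be a poor leaving group. The forecaster argued that the amide bond should be costly to break, since the nitrogen was thought to be stabilised by the neighbouring carbonyl. It reasoned that four atoms would have to swap partners within a tight ring, and it expected a very high barrier for an exchange of that kind. The forecaster judged that the small fused product should lie well above the reactant in energy. The forecaster concluded that the transition state should therefore look like the product, so it expected a late one. It pictured H8 clearly pulled away from C8, and it expected the nitrogen to be a long way out from C6 already.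

We turn to the optimised structures, and we take the two breaking bonds one at a time. The bond to hydrogen starts with a C8-H8 distance of 1.10 Å at the reactant end of the path. At the saddle point, where the reacting atoms form a ring of four, the calculation finds a C8-H8 distance of 1.77 Å at the transition state. For this length, the forecast of 1.40 Å for C8-H8 was 0.37 Å too short. The hydrogen has to arrive somewhere, and the same geometry shows an N7-H8 distance of 1.09 Å. The vibration that carries the system over the top has a single imaginary frequency of 798i cm-1, and of the stretching of the four forming and breaking bonds in the imaginary mode, C8-H8 makes up 78%.

Next on the board is the amide bond. In the reactant minimum we read an N7-C6 distance of 1.36 Å at the reactant end of the path, and the saddle point has an N7-C6 distance of 1.61 Å at the transition state. The forecast of 1.95 Å for N7-C6 was 0.34 Å too long. The remaining side of the ring joins the two carbons, where we find a C6-C8 distance of 2.25 Å.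

How high does all this lie? A word on conventions before we write an energy: what follows is electronic energy at ωB97M-V/def2-TZVP on geometries from B3LYP-D3(BJ)/def2-SVP in the gas phase wherever nothing else is named, with each barrier counted from the minimum at the reactant end of the path. The climb to the saddle point comes out as a barrier in electronic energy above the minimum at the reactant end of the path at ωB97M-V/def2-TZVP//B3LYP-D3(BJ)/def2-SVP in the gas phase that comes to 85.6 kcal/mol. Against that number, the blind forecast of 86.0 kcal/mol for the barrier in electronic energy above the minimum at the reactant end of the path at ωB97M-V/def2-TZVP//B3LYP-D3(BJ)/def2-SVP in the gas phase was 0.4 kcal/mol too high, which counts as a hit. Across the whole step the computed structures give a 29.3 kcal/mol reaction energy in electronic energy between the minima at the two ends of the path at ωB97M-V/def2-TZVP//B3LYP-D3(BJ)/def2-SVP in the gas phase.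

The question left is where on the path the saddle point sits, and lengths alone are awkward for that. We use bond orders, and by bond order is meant the Wiberg bond order in the IAO basis, by charge the IAO charge, at B3LYP-D3(BJ)/def2-SVP. For the two bonds of the hydrogen, C8-H8 stands at 82% of its change in bond order at the transition state, and N7-H8 stands at 72% of its change in bond order. For the two bonds at the carbonyl carbon, N7-C6 stands at 40% of its change in bond order, and C6-C8 stands at 30% of its change in bond order. Over the whole set, the four forming and breaking bonds have made 56% of their change in bond order on average. As to the position of the saddle point, the blind forecast that the transition state would be late does not hold: the saddle point is central.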